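Start with the bonds: which have to be made and broken in `CO[C@@H:1]1[C:6](=O)[CH:2]=[C:3]1C>>CO/[CH:1]=[C:3](\C)[CH:2]=[C:6]=O`? The step drawn here, read from left to right, is an electrocyclic ring opening of a cyclobutenone to a vinylketene. C6-C1 breaks, and you will find no bond that forms between atoms apart in the reactant. What becomes of the neighbouring bonds? C3-C1 rises to a double bond, C2-C3 drops to a single bond, and C6-C2 rises to a double bond. What is the reactant? It is a four-membered ring of C1, C6, C2 and C3, with a double bond between C2 and C3. What sits on these atoms? C1 carries a methoxy group and one hydrogen, C2 one hydrogen, C3 a methyl group, and C6 the carbonyl oxygen. The product is an open chain running C1, C3, C2, C6, and you find its methoxy and methyl groups drawn cis across C1-C3. C1 is a stereocentre in the reactant and is none in the product. As its zero a barrier has the reactant at its lowest located minimum; no structure was relaxed in a solvent model: each such model acts on the gas-phase geometries as they are; barriers are told in electronic energy, at B3LYP-D3(BJ)/def2-SVP. For this step the calculation gives a barrier of 22.0 kcal/mol in the gas phase and of 22.9 kcal/mol in a conductor-like polarizable continuum model of acetonitrile: a change of +0.9 kcal/mol. Among the steps counted for the class, 919 in all, a median shift of +1.4 kcal/mol is found, and a span of +0.4 kcal/mol to +2.1 kcal/mol for eight of ten; this step belongs to those counted and lies within that span. Where a further step of this class comes in, add 1.4 kcal/mol to the value in the gas phase, and the result estimates that step's barrier in the conductor-like model of acetonitrile, plus or minus 1.0 kcal/mol (so far does the span reach from its median); no error of a continuum model is in that margin, only the spread of the shift; at 1.0 kcal/mol the margin is over half of the median's 1.4 kcal/mol: the rule says which way the barrier shifts rather than how far. For the step at hand, 22.0 kcal/mol plus 1.4 kcal/mol gives 23.4 kcal/mol, while the conductor-like model of acetonitrile gives 22.9 kcal/mol; the gap, 0.5 kcal/mol, lies inside the margin; had nothing been added, 0.9 kcal/mol would lie between the two.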